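`C[O:6][CH:3](N)[C-:2]=[NH2+:7]`

We start with the ring of three atoms, C2, C3 and O6, that the reacting atoms form at the saddle point. Let us draw what stands on either side of it. The reactant is `C[O:6][CH:3](N)[C-:2]=[NH2+:7]`. Here O6 carries a methyl group and is bonded to C3, and C3 also bears an amino group and one hydrogen. Its neighbour C2 is drawn with a negative formal charge and a double bond to N7, which is drawn with the positive one. The product is `C[O:6]/[C:2]([NH2:7])=[CH:3]/N`. Now the methoxy oxygen sits on C2, N7 is a plain amino group, and no formal charges remain in the drawing.

So we can read the changes off the two drawings. The bond C3-O6 breaks. The bond C2-O6 forms. The bond N7-C2 drops to a single bond, and C3-C2 rises to a double bond. The methoxy group walks from one carbon to the next one, and at the saddle point O6 bridges the two carbons.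

How high is the climb to that bridged arrangement? And how does the number move when we keep the geometries and change the level? Before any energy goes on the board we fix our convention: the level is B3LYP-D3(BJ)/def2-SVP in the gas phase and the energies are given in electronic energy, unless something else is named; a barrier is counted from the minimum at the reactant end of the path.

For the geometry's own level, the calculation gives a barrier of 32.4 kcal/mol in electronic energy above the minimum at the reactant end of the path at B3LYP-D3(BJ)/def2-SVP in the gas phase. For the energy released on the way to the product it gives a reaction energy of -32.9 kcal/mol in electronic energy between the minima at the two ends of the path at B3LYP-D3(BJ)/def2-SVP in the gas phase.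

We begin the tour with the same functional stripped of its dispersion term, where the calculation gives a barrier of 33.1 kcal/mol in electronic energy above the minimum at the reactant end of the path at B3LYP/def2-SVP//B3LYP-D3(BJ)/def2-SVP in the gas phase. As for that term, at B3LYP-D3(BJ)/def2-SVP, in electronic energy, the D3(BJ) dispersion term moves the barrier, counted from the minimum at the reactant end of the path, by 0.6 kcal/mol, which counts as about the same.

Next we change functional and basis set. The calculation now gives a barrier of 38.5 kcal/mol in electronic energy above the minimum at the reactant end of the path at M06-2X/def2-TZVP//B3LYP-D3(BJ)/def2-SVP in the gas phase, along with a reaction energy of -31.8 kcal/mol in electronic energy between the minima at the two ends of the path at M06-2X/def2-TZVP//B3LYP-D3(BJ)/def2-SVP in the gas phase. Against our starting point, going from B3LYP-D3(BJ)/def2-SVP to M06-2X/def2-TZVP//B3LYP-D3(BJ)/def2-SVP, in electronic energy in the gas phase, raises the barrier, counted from the minimum at the reactant end of the path, by 6.1 kcal/mol.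

What does the remaining functional say? The calculation gives a barrier of 36.9 kcal/mol in electronic energy above the minimum at the reactant end of the path at ωB97M-V/def2-TZVP//B3LYP-D3(BJ)/def2-SVP in the gas phase, and beside it a reaction energy of -29.7 kcal/mol in electronic energy between the minima at the two ends of the path at ωB97M-V/def2-TZVP//B3LYP-D3(BJ)/def2-SVP in the gas phase. Set against the geometry's own level, going from B3LYP-D3(BJ)/def2-SVP to ωB97M-V/def2-TZVP//B3LYP-D3(BJ)/def2-SVP, in electronic energy in the gas phase, raises the barrier, counted from the minimum at the reactant end of the path, by 4.4 kcal/mol.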